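`[BH3-:7][NH3+:5].COC[CH:6]=[O:1]`

Make H5-O1 and H7-C6, break H5-N5 and B7-H7, and C6-O1 drops to a single bond. Two bonds form and two break, and the whole change is drawn as one step: `[BH3-:7][NH3+:5].COC[CH:6]=[O:1]>>[BH2:7][NH2:5].COC[CH2:6][OH:1]`.

Now the molecules, so I can place those atoms again later. One partner is ammonia borane, `[BH3-][NH3+]`, labelled `[BH3-:7][NH3+:5]`. Boron B7 and nitrogen N5 are bonded directly to each other, with three hydrogens on each, a formal minus charge on B7 and a formal plus charge on N5. H7 is one of the three hydrogens on B7, and H5 is one of the three on N5. There are no other groups on this molecule.

The other partner is methoxyacetaldehyde, `COCC=O`, labelled `COC[CH:6]=[O:1]`. Its reacting end is the aldehyde group: C6 is the carbonyl carbon and O1 the carbonyl oxygen. C6 carries one hydrogen of its own and a methylene group, and that methylene carries the methoxy group through the ether oxygen. O1 has no other neighbour. Neither partner contains a ring.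

Two products come out. One is aminoborane, `BN`, labelled `[BH2:7][NH2:5]`: B7 and N5 are still bonded to each other, each now holds two hydrogens, and the drawing has no formal charges. The other is an alcohol that keeps the ether group, `COCCO`, labelled `COC[CH2:6][OH:1]`. In it C6 is a methylene carbon holding the former H7 and its original hydrogen, and O1 is a hydroxyl oxygen holding the former H5. The methylene group stays on C6 and the methoxy group stays on that methylene, exactly where they stood in the aldehyde.

This reaction's class has a card, which rests on 43 reactions of our own computing; each is, as drawn, a transfer of two hydrogens from an amine borane to a carbonyl group, and has a path that joins its two ends; all of them pair ammonia borane or an amine borane with an aliphatic aldehyde. At ωB97M-V/def2-TZVP//B3LYP-D3(BJ)/def2-SVP in the gas phase, all energies are electronic; a barrier counts from the separated molecules. Eight of ten barriers of the card lie between 0.8 kcal/mol and 5.4 kcal/mol; the median is 2.9 kcal/mol. How far such an estimate carries, the members show: left out in turn and given the median of the others, they are missed by 1.8 kcal/mol on the mean; for 65% of them the estimate lies within two kcal/mol. This reaction's own estimate, made without it, is 2.9 kcal/mol. The calculation gives a barrier of 4.3 kcal/mol. Against the card's middle eight tenths this barrier lies inside the span. The estimate came out 1.4 kcal/mol too low, a miss about as large as the card's mean error of 1.8 kcal/mol. At the saddle point, for H5-O1 the card's middle eight tenths run from 1.33 Å to 1.41 Å, the card's estimate is 1.38 Å, the calculated length 1.38 Å; for H7-C6 the card's middle eight tenths run from 1.36 Å to 1.42 Å, the card's estimate is 1.39 Å, the calculated length 1.43 Å; for H5-N5 the card's middle eight tenths run from 1.13 Å to 1.16 Å, the card's estimate is 1.14 Å, the calculated length 1.14 Å; for B7-H7 the card's middle eight tenths run from 1.35 Å to 1.38 Å, the card's estimate is 1.37 Å, the calculated length 1.35 Å. By how far its bonds have changed, this is an early transition state.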